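`CCC[N+:1](=[CH2:2])[B-:3](F)(F)[CH2:6]/[CH:8]=[CH:4]/C`

Nitrogen N1 carries a propyl group and a double bond to the methylene carbon C2, and it bears a formal positive charge. Boron B3, bonded to N1, bears a formal negative charge, two fluorine atoms and the methylene carbon C6 of an allyl group. In that group C8 and C4 share a trans double bond, and C4 carries a methyl group. The step as drawn is `CCC[N+:1](=[CH2:2])[B-:3](F)(F)[CH2:6]/[CH:8]=[CH:4]/C>>CCC[N:1]([CH2:2][C@H:4](C)[CH:8]=[CH2:6])[B:3](F)F`. As drawn, from left to right, this step is a transfer of the allyl group from boron to the imine carbon within the adduct of an allylborane with an imine, over a ring of six, giving an aminoborane. The C4-C2 bond forms between the methyl-bearing alkene carbon and the imine carbon, and C6-B3 breaks. C4-C8 drops to a single bond, and C8-C6 rises to a double bond, which leaves C6 as a terminal methylene carbon. N1-C2 drops to a single bond. At the saddle point the reacting atoms B3, N1, C2, C4, C8 and C6 form a ring of six in a chair shape. In the neutral product C4 is a stereocentre bearing hydrogen, the methyl group, C2 and the new alkene, and B3 is bonded to N1 and two fluorine atoms. On geometries from B3LYP-D3(BJ)/def2-SVP throughout: electronic energies in the gas phase, with barriers from the reactant at its lowest located minimum. Between M06-2X/def2-TZVP and ωB97M-V/def2-TZVP this step's barrier moves by +0.6 kcal/mol: from 8.0 kcal/mol to 8.6 kcal/mol. In its class the 192 steps computed alike have a median move of +0.9 kcal/mol; between +0.5 kcal/mol and +1.2 kcal/mol fall eight of ten moves: this step lies inside that span. The barrier at ωB97M-V/def2-TZVP of a next step computed alike is estimated by its barrier at M06-2X/def2-TZVP with the class's median added, give or take 0.4 kcal/mol: in eight of ten cases or more a counted step stayed within the allowance. Before anything is added, this step's two barriers stand 0.6 kcal/mol apart; after the median is added the sum, 8.9 kcal/mol, stands 0.3 kcal/mol away, within the allowance. This step is one of the 192 steps counted.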